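`FC(F)(F)[C:2]([CH:7]=[CH2:4])=[CH2:9].CC(=O)OC[CH:3]=[O:1]`

A trifluoromethyl group sits on C2 of the diene and an acetoxymethyl group on the aldehyde carbon C3 in `FC(F)(F)[C:2]([CH:7]=[CH2:4])=[CH2:9].CC(=O)OC[CH:3]=[O:1]>>CC(=O)OC[C@H:3]1[CH2:9][C:2](C(F)(F)F)=[CH:7][CH2:4][O:1]1`. C2 also carries the terminal methylene carbon C9 and the vinyl carbon C7, whose end is C4. C9-C3 and C4-O1 are the two bonds that form, and a six-membered ring containing O1 closes. C2-C7 rises to a double bond, while C9-C2, C7-C4 and C3-O1 each drop to a single bond.

The step drawn here, read from left to right, is a hetero-Diels-Alder reaction of a diene with a heterodienophile.

The forecaster reasoned that the trifluoromethyl group on C2 would depress the reactivity of the diene as the partner that must act as electron donor. It reasoned that the acetoxymethyl group would lend the carbonyl only mild extra electrophilicity. The forecaster judged that this would be too little to compensate. The forecaster also judged that an aldehyde would be a poorer partner than an alkene because its carbon-oxygen bond was strong. The barrier should therefore lie somewhat above that of a plain diene with a simple aldehyde. For the reaction energy, the forecaster reasoned that two pi bonds would give way to two new single bonds, one of them a carbon-oxygen bond. The step should therefore run downhill. It should release less energy than the all-carbon version because the new ether bond would only partly repay the strong carbonyl pi bond.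

Here the level is ωB97M-V/def2-TZVP//B3LYP-D3(BJ)/def2-SVP in the gas phase, energies are told in electronic energy and a barrier is measured from the separated molecules, save where something else is named. The calculation gives a 23.0 kcal/mol barrier in electronic energy above the separated molecules at ωB97M-V/def2-TZVP//B3LYP-D3(BJ)/def2-SVP in the gas phase. The blind forecast of 25.0 kcal/mol for the barrier in electronic energy above the separated molecules at ωB97M-V/def2-TZVP//B3LYP-D3(BJ)/def2-SVP in the gas phase came out 2.0 kcal/mol too high, which counts as a hit.

The same saddle point carries other numbers, according to the kind of energy. The first refinement leaves a 25.1 kcal/mol barrier in electronic energy with zero-point energy above the separated molecules at ωB97M-V/def2-TZVP//B3LYP-D3(BJ)/def2-SVP in the gas phase. The enthalpy of activation is the heat that must go in at constant pressure to carry the starting molecules to the saddle point. Here the step has a 24.2 kcal/mol barrier in enthalpy above the separated molecules at ωB97M-V/def2-TZVP//B3LYP-D3(BJ)/def2-SVP in the gas phase. The next entry is a 38.6 kcal/mol barrier in free energy (harmonic, 1 atm) above the separated molecules at ωB97M-V/def2-TZVP//B3LYP-D3(BJ)/def2-SVP in the gas phase. A new treatment of the soft vibrations yields a 39.6 kcal/mol barrier in free energy (low modes after Grimme, 1 atm) above the separated molecules at ωB97M-V/def2-TZVP//B3LYP-D3(BJ)/def2-SVP in the gas phase. A new standard state then yields a 37.7 kcal/mol barrier in free energy (low modes after Grimme, 1 M) above the separated molecules at ωB97M-V/def2-TZVP//B3LYP-D3(BJ)/def2-SVP in the gas phase. Its harmonic counterpart is a 36.7 kcal/mol barrier in free energy (harmonic, 1 M) above the separated molecules at ωB97M-V/def2-TZVP//B3LYP-D3(BJ)/def2-SVP in the gas phase.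

The count can also start from the complex that the two partners form, the minimum at the reactant end of the path. On this zero the saddle point stands behind a 27.2 kcal/mol barrier in electronic energy above the complex of the two partners at ωB97M-V/def2-TZVP//B3LYP-D3(BJ)/def2-SVP in the gas phase. Beside it stands a 30.6 kcal/mol barrier in free energy (low modes after Grimme, 1 M) above the complex of the two partners at ωB97M-V/def2-TZVP//B3LYP-D3(BJ)/def2-SVP in the gas phase. How far apart do the two zeros lie? Counted from the complex of the two partners the barrier in electronic energy at B3LYP-D3(BJ)/def2-SVP in the gas phase is 7.2 kcal/mol higher than counted from the separated molecules. The depth of the complex is no sharp number here: in a double-zeta basis close partners borrow each other's basis functions, and that lowers both the complex and the transition state by a few kcal/mol against the separated molecules.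

Where does the step lead? The path has a reaction energy that comes to -23.3 kcal/mol in electronic energy between the minima at the two ends of the path at B3LYP-D3(BJ)/def2-SVP in the gas phase. The step shows a reaction energy that comes to -25.8 kcal/mol in electronic energy between the minima at the two ends of the path at ωB97M-V/def2-TZVP//B3LYP-D3(BJ)/def2-SVP in the gas phase. The calculation adds a reaction energy that comes to -31.6 kcal/mol in electronic energy between the separate, relaxed molecules of the two sides at ωB97M-V/def2-TZVP//B3LYP-D3(BJ)/def2-SVP in the gas phase. The blind forecast of -27.0 kcal/mol for the reaction energy in electronic energy between the separate, relaxed molecules of the two sides at ωB97M-V/def2-TZVP//B3LYP-D3(BJ)/def2-SVP in the gas phase came out 4.6 kcal/mol too high.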